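The question is how high the barrier of this step is, and on what choices that height depends. The reaction as drawn is `CC[C@H](C1CC1)n1c[c:2]([Cl:4])nc(c1=O)Nc1c(cc(C)cc1)C.[NH:8]1CCCC1>>Cc1cc(ccc1Nc1c(n(c[c:2]([NH+:8]2CCCC2)n1)[C@@H](C1CC1)CC)=O)C.[Cl-:4]`. The substrate carries a six-membered ring with two nitrogens and a ring carbonyl. On that ring, C2 bears Cl4, and next to C2 stand a ring nitrogen and a ring carbon with one hydrogen. The pyrrolidine is a five-membered ring. Its nitrogen, N8, bears one hydrogen and has two methylene neighbours. Between the two sides of the equation, C2-N8 forms and C2-Cl4 breaks. In the product, N8 has three bonds to carbon and one to hydrogen, so it carries a positive formal charge, and Cl4 stands apart as an anion. The drawing shows an attack of a neutral amine at a chlorine-bearing heteroaryl carbon.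

How high is the saddle point? Does its height change with the kind of energy? Does it change with the zero of the count?

One convention holds for what comes next: the measure is gas-phase electronic energy, from the separated molecules, unless said otherwise. A neural network potential named OrbMol v2 yielded the coordinates and energies. The computation shows a barrier that comes to 31.1 kcal/mol above the isolated molecules, in electronic energy. The path started from one starting conformer.

The bare electronic energy is one kind of energy, and the next kind to place is free energy. The treatment of low modes after Grimme puts each vibration's entropy between that of a harmonic oscillator and that of a free rotor; the softer the vibration, the closer to the rotor, while zero-point energy and enthalpy stay harmonic. Free energy treated in this manner yields a barrier that comes to 45.7 kcal/mol above the isolated molecules, in free energy (low modes treated after Grimme, 1 atm and 298 K). Put as a shift, the barrier measured from the separated molecules grows by 14.6 kcal/mol as free energy replaces electronic energy.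

From where is the barrier counted? Two partners allow two zeros: the molecules apart, or the two held as one pair. The second zero yields a barrier that comes to 36.6 kcal/mol above the partners' complex, in electronic energy. Set beside the first zero, counting from the two partners' complex instead of the separated molecules puts 5.5 kcal/mol on the electronic barrier. The free-energy counterpart is a barrier that comes to 37.6 kcal/mol above the complex of the two partners, in free energy.

The step has a reaction energy that comes to -22.0 kcal/mol from the first minimum to the last, with the products together as an ion pair (from the complex, not from the separated molecules), in electronic energy. The potential aims to copy ωB97M-V in def2-TZVPD. A fit to DFT on similar steps lowered the energy of the saddle point by three tenths of a kcal/mol.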